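I start with the ring of atoms in which the bonds change, and for that I need the drawing. Here is the step: `C[CH:9]=[N+:1]=[N-:8].CC(=O)OC[C:4]1=[CH:3]CCC1>>CC(=O)OC[C@:4]12CCC[C@H:3]1[N:8]=[N:1][C@H:9]2C`. I read the labels. C9 carries a methyl group. N1 stands between C9 and N8. C3 and C4 are the two alkene carbons of the carbocycle, and C4 carries the ester side chain. Two bonds form: C9-C4 and N8-C3. C4-C3 drops to a single bond. C9-N1 drops to a single bond. At the saddle point the reacting atoms form a ring of five atoms: C9, N1, N8, C3 and C4.

As drawn, from left to right, this step is a 1,3-dipolar cycloaddition of a diazo compound to an alkene.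

Now I fix where the structures come from. The saddle point and the minima on both sides were optimised at B3LYP-D3(BJ)/def2-SVP. Every other level I use is a single point on those geometries. Three questions stand open. How high is the barrier over this ring? What is the reaction energy? How far do the two numbers differ from level to level?

Energies are given in electronic energy at B3LYP-D3(BJ)/def2-SVP in the gas phase and a barrier is counted from the separated molecules, unless something else is named. I take the geometry's own level as my base. The calculation gives a 9.1 kcal/mol barrier at B3LYP-D3(BJ)/def2-SVP in the gas phase, in electronic energy, above the separated molecules. The whole step comes with a reaction energy of -36.6 kcal/mol at B3LYP-D3(BJ)/def2-SVP in the gas phase, in electronic energy, between the separate, relaxed molecules of the two sides.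

On to the single points, one functional after another, one basis set after another. I begin with B3LYP/6-31G(d). Here I get an 18.9 kcal/mol barrier at B3LYP/6-31G(d)//B3LYP-D3(BJ)/def2-SVP in the gas phase, in electronic energy, above the separated molecules. The step carries a reaction energy of -29.4 kcal/mol at B3LYP/6-31G(d)//B3LYP-D3(BJ)/def2-SVP in the gas phase, in electronic energy, between the separate, relaxed molecules of the two sides. Set against B3LYP-D3(BJ)/def2-SVP, B3LYP/6-31G(d)//B3LYP-D3(BJ)/def2-SVP raises the barrier, counted from the separated molecules, by 9.8 kcal/mol; both barriers are in electronic energy in the gas phase.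

Next I keep that basis set and swap the functional, which brings me to M06-2X/6-31G(d). The saddle point now shows a 10.9 kcal/mol barrier at M06-2X/6-31G(d)//B3LYP-D3(BJ)/def2-SVP in the gas phase, in electronic energy, above the separated molecules. For the step I have a reaction energy of -45.6 kcal/mol at M06-2X/6-31G(d)//B3LYP-D3(BJ)/def2-SVP in the gas phase, in electronic energy, between the separate, relaxed molecules of the two sides. Set against B3LYP-D3(BJ)/def2-SVP, M06-2X/6-31G(d)//B3LYP-D3(BJ)/def2-SVP raises the barrier, counted from the separated molecules, by 1.8 kcal/mol; both barriers are in electronic energy in the gas phase.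

Then I keep that functional and swap the basis set, which gives M06-2X/def2-TZVP. I read a 15.3 kcal/mol barrier at M06-2X/def2-TZVP//B3LYP-D3(BJ)/def2-SVP in the gas phase, in electronic energy, above the separated molecules. The two sides of the arrow stand at a reaction energy of -38.4 kcal/mol at M06-2X/def2-TZVP//B3LYP-D3(BJ)/def2-SVP in the gas phase, in electronic energy, between the separate, relaxed molecules of the two sides. Set against B3LYP-D3(BJ)/def2-SVP, M06-2X/def2-TZVP//B3LYP-D3(BJ)/def2-SVP raises the barrier, counted from the separated molecules, by 6.2 kcal/mol; both barriers are in electronic energy in the gas phase.

One functional remains, with a basis set of its own: ωB97X-D/6-311+G(d,p). Its saddle point shows a 13.2 kcal/mol barrier at ωB97X-D/6-311+G(d,p)//B3LYP-D3(BJ)/def2-SVP in the gas phase, in electronic energy, above the separated molecules. Its step comes with a reaction energy of -43.0 kcal/mol at ωB97X-D/6-311+G(d,p)//B3LYP-D3(BJ)/def2-SVP in the gas phase, in electronic energy, between the separate, relaxed molecules of the two sides. Set against B3LYP-D3(BJ)/def2-SVP, ωB97X-D/6-311+G(d,p)//B3LYP-D3(BJ)/def2-SVP raises the barrier, counted from the separated molecules, by 4.1 kcal/mol; both barriers are in electronic energy in the gas phase.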